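The drawing to start from is `[CH:5]#[N+:2][CH2-:6].C[C:4]1=[CH:8]C(=O)OC1=O>>C[C@:4]12C(=O)OC(=O)[C@H:8]1[CH:5]=[N:2][CH2:6]2`. In the left-hand molecule, N2 carries the formal positive charge and stands between the two carbons that react. C5 bears one hydrogen and is tied to N2 by a triple bond. C6 is a methylene end with the formal negative charge.

The right-hand molecule is a five-membered anhydride ring with one methyl group on it. C4 and C8 are its two alkene carbons. C4 bears the methyl group and sits next to one ring carbonyl group. C8 bears a hydrogen and sits next to the other ring carbonyl group.

As drawn, from left to right, this step is a 1,3-dipolar cycloaddition of a nitrile ylide to an alkene.

Two bonds form, C5-C8 and C6-C4. C8-C4 drops to a single bond. The product as drawn holds two fused five-membered rings. C5, N2, C6, C4 and C8 make up the new one. A double bond joins C5 and N2 there, and N2 carries no formal charge. C4 keeps its methyl group and ends with four carbon neighbours, while C8 keeps its hydrogen.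

The drawing gives the atoms and the bonds, and the energies and bond orders come from the calculation. What follows is electronic energy at B3LYP-D3(BJ)/def2-SVP in the gas phase, with each barrier counted from the complex of the two partners, wherever nothing else is named. Bond orders are Wiberg bond orders in the IAO basis.

The atoms to watch on the climb are C5 and C8, and C6 and C4. The point at 26% of the stretch of the path in which the bonds change has an electronic energy at B3LYP-D3(BJ)/def2-SVP in the gas phase of 4.0 kcal/mol above the complex of the two partners, with 2.38 Å for C5-C8 (bond order 0.22), 2.59 Å for C6-C4 (0.17).

Where does the transition state lie on the path? 29% of the stretch of the path in which the bonds change lies before the transition state.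

How far have the two forming bonds come at this transition state? Early or late is judged here by the bond orders: on average the two forming bonds have come 21% of their way at the transition state (early under 40%, late over 60%), which makes it early; the place on the way, in per cent of the stretch, is a second measure.

How high is the transition state? The calculation finds a barrier of 4.1 kcal/mol in electronic energy above the complex of the two partners at B3LYP-D3(BJ)/def2-SVP in the gas phase. Beside it stands a barrier of 5.4 kcal/mol in electronic energy above the complex of the two partners at ωB97M-V/def2-TZVP//B3LYP-D3(BJ)/def2-SVP in the gas phase.

Beyond the transition state, the atoms to return to are again C5 and C8, and C6 and C4. The point at 97% of the stretch of the path in which the bonds change has an electronic energy at B3LYP-D3(BJ)/def2-SVP in the gas phase of 49.4 kcal/mol below the complex of the two partners, with 1.57 Å for C5-C8 (bond order 0.94), 1.76 Å for C6-C4 (0.86).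

The path goes on beyond the point at 97% of that stretch: the energy there is still 9.0 kcal/mol above the minimum at the product end of the path. The calculation gives a reaction energy of -58.4 kcal/mol in electronic energy between the minima at the two ends of the path at B3LYP-D3(BJ)/def2-SVP in the gas phase. For steps of this kind the more reliable ωB97M-V/def2-TZVP puts the reaction energy about 8 kcal/mol lower than B3LYP-D3(BJ)/def2-SVP does, which would make it about -66 kcal/mol for this step.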